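`COC(=O)O[C:7]1=[C:8](Cl)[C:4](=[O:5])[C:10](=[O:3])[O:9]1`

Read the starting material atom by atom around its ring. C7 carries the methyl carbonate group through an oxygen atom and is bonded to the ring oxygen O9. C8 carries the chlorine atom and is joined to C7 by the double bond of the ring. C4 is a ketone carbon, with O5 as its carbonyl oxygen. C10 is the carbonyl carbon of the ring ester, with O3 as its oxygen, and it stands between C4 and O9. The ring has five members, four carbons and one oxygen, and its two carbonyl groups stand on neighbouring atoms.

The reaction as drawn is `COC(=O)O[C:7]1=[C:8](Cl)[C:4](=[O:5])[C:10](=[O:3])[O:9]1>>COC(=O)O[C:7]([C:8](Cl)=[C:4]=[O:5])=[O:9].[C-:10]#[O+:3]`. The right-hand side holds two molecules, an open-chain ketene and carbon monoxide. C10 and O3 leave as carbon monoxide, so both ring bonds at C10 must go: O9-C10 breaks and C10-C4 breaks. In the same step C10-O3 rises to the triple bond of carbon monoxide. O9 stays on C7, and O9-C7 rises to a double bond, which makes C7 a carbonyl carbon that still bears the carbonate oxygen. C8-C7 drops to a single bond, and C4-C8 rises to a double bond, so C8, with its chlorine, and C4, with O5, become the two carbons of the ketene. The bond C4-O5 is drawn double on both sides of the arrow. The methyl carbonate group and the chlorine atom pass through the reaction with their drawn bonds intact. One saddle point connects the ring to the two fragments.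

Energies are electronic, at B3LYP-D3(BJ)/def2-SVP; the barrier is counted from the minimum at the reactant end of the path; each number in a solvent rests on single points at the gas-phase geometries and is set against the gas phase; 0.5 kcal/mol or less counts as about the same. The calculation assigns this step a barrier of 21.2 kcal/mol in the gas phase. With the conductor-like model, acetonitrile raises the barrier by 1.5 kcal/mol; toluene raises it by 0.9 kcal/mol. With SMD, acetonitrile raises the barrier by 2.9 kcal/mol; toluene raises it by 2.0 kcal/mol. For acetonitrile SMD leaves the barrier 1.4 kcal/mol above the conductor-like model's, the larger of the two gaps between the models. The charges are IAO charges. The labelled atoms are the ring carbons C7, C8, C4 and C10, the ring oxygen O9 and the carbonyl oxygens O5 and O3; at them O9-C10 and C10-C4 break, O9-C7 rises to a double bond, C10-O3 rises to a triple bond, C4-C8 rises to a double bond and C8-C7 drops to a single bond. At the transition state the labelled atoms bear about as much charge, signs aside, as at the reactant end of the path. In every 100 steps computed alike whose labelled atoms bear about as much charge, signs aside, at the transition state, acetonitrile in the conductor-like model lowers the barrier in 48, raises it in 17 and leaves it about the same in 35: this step belongs to the 17 with the higher barrier; in SMD acetonitrile raises this step's barrier.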